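`[CH:2]#[N+:9][S-:8].C[C:4](C)=[CH:5]c1cccnc1`

C2-C5 and S8-C4: are those the bonds you have to make, and what do you have to break, as you read this reaction? `[CH:2]#[N+:9][S-:8].C[C:4](C)=[CH:5]c1cccnc1>>C[C:4]1(C)[S:8][N:9]=[CH:2][C@@H:5]1c1cccnc1`

The step drawn here, read from left to right, is a 1,3-dipolar cycloaddition of a nitrile sulfide to an alkene.

Look at the left side, where you have two molecules. The nitrile sulfide is a chain of three heavy atoms, C2, N9 and S8, with one hydrogen on C2, a triple bond C2-N9, a formal plus charge on N9 and a formal minus charge on S8. The alkene has its double bond at C4-C5; C4 carries two methyl groups, and C5 carries one hydrogen and a pyridine ring.

Now the right side, where you have one molecule: a five-membered ring of sulfur, nitrogen and three carbons, with no formal charges. What is new there? C2-C5 forms, joining the carbon end of the nitrile sulfide to the alkene carbon that bears the pyridine ring. S8-C4 forms, joining the sulfur end to the carbon with the two methyl groups.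

And what is gone? You lose no link between two atoms outright, only bond order. C4-C5 drops to a single bond. C2-N9, triple on the left, is drawn double on the right. C5 is a stereocentre in the product, drawn with one configuration.

The class is one in which two molecules become one; for both reaction energies the reactant side's energy is taken off the product side's: a difference between the separate, relaxed molecules of the two sides; the geometries, the harmonic frequencies and the energies all come from one level, B3LYP-D3(BJ)/def2-SVP in the gas phase. The electronic reaction energy of this step, -44.2 kcal/mol, becomes -39.6 kcal/mol with zero-point energy: the correction amounts to +4.6 kcal/mol. The correction is a change in zero-point energy, the energy that every vibration keeps even at absolute zero: two molecules end as one, so free motion has turned into further vibrations, and the product side holds more zero-point energy. Across all classes, over 22,029 computed steps in which two molecules become one (none larger than 28 non-hydrogen atoms), the middle one of the corrections is +4.5 kcal/mol; four in five stay between +3.4 kcal/mol and +5.6 kcal/mol; where no class is known, add 4.5 kcal/mol to the electronic reaction energy and keep a margin of 1.1 kcal/mol. That margin comes from the classes counted, most of them cycloadditions, and holds less often outside them. +3.8 kcal/mol is the median correction of 792 counted steps of this one class; four in five of them lie from +3.3 kcal/mol to +4.6 kcal/mol; this step's own correction lies at the upper end of that range. To estimate the reaction energy with zero-point energy of a further step of this class, add 3.8 kcal/mol to its electronic reaction energy and allow 0.8 kcal/mol, that range's farthest reach from its median; both margins are on the correction between the two kinds of energy, neither on the level's own error. Worked on this step, the rule by the count of molecules gives -39.7 kcal/mol; computed: -39.6 kcal/mol; 0.1 kcal/mol apart, inside the count's margin of 1.1 kcal/mol. By the class's rule the estimate is -44.2 kcal/mol plus 3.8 kcal/mol, or -40.4 kcal/mol: a gap of 0.8 kcal/mol to the computed -39.6 kcal/mol, inside that rule's margin of 0.8 kcal/mol; of the two the rule by the count of molecules lands nearer. B3LYP-D3(BJ)/def2-SVP puts this step's electronic reaction energy too high: on the same geometries ωB97M-V/def2-TZVP gives -51.8 kcal/mol.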